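A: Start from the drawing, `CC(=O)[C:9]1=[CH:10][C@H:2]2[O:6][C:4](=O)[C@:7]1(C(F)(F)F)[CH:5]=[CH:11]2>>O=[C:4]=[O:6].CC(=O)[c:9]1[c:7](C(F)(F)F)[cH:5][cH:11][cH:2][cH:10]1`. C7 carries the trifluoromethyl group and is bonded to the lactone carbonyl carbon C4. Its neighbour C9 carries the acetyl group. C2 bears a hydrogen and the lactone oxygen O6, and it stands between C10 and C11.

B: Which bonds have to go?

A: C7-C4 and C2-O6 break, so the bridge of C4 and O6 leaves as carbon dioxide and the remaining ring becomes a benzene ring.

As drawn, from left to right, this step is a retro-Diels-Alder loss of carbon dioxide from the bicyclic adduct of a 2-pyrone and an alkyne.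

B: What would someone forecast from the structures alone?

A: The forecaster reasoned that the small bridge raised the ground state. It reasoned that the trifluoromethyl group would stabilise negative character at C7. The acetyl group on C9 should draw electron density toward the forming ring. The forecaster expected the loss of carbon dioxide to be relatively easy.

B: And the energy of the whole step?

A: The forecaster reasoned that forming stable linear carbon dioxide and a benzene ring would release a great deal of energy.

B: Then to the calculation. How high is the climb?

A: Barriers are counted from the reactant at its lowest located minimum; unless something else is named they are given in electronic energy, in the gas phase, at ωB97M-V/def2-TZVP//B3LYP-D3(BJ)/def2-SVP. On that footing the calculation arrives at a barrier of 19.3 kcal/mol in electronic energy above the reactant at its lowest located minimum at ωB97M-V/def2-TZVP//B3LYP-D3(BJ)/def2-SVP in the gas phase. The blind forecast of 24.0 kcal/mol for the barrier in electronic energy above the reactant at its lowest located minimum at ωB97M-V/def2-TZVP//B3LYP-D3(BJ)/def2-SVP in the gas phase was 4.7 kcal/mol too high.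

B: That is the bare electronic energy. What comes next?

A: With zero-point energy included, the saddle point stands at a barrier of 17.2 kcal/mol in electronic energy with zero-point energy above the reactant at its lowest located minimum at ωB97M-V/def2-TZVP//B3LYP-D3(BJ)/def2-SVP in the gas phase. Enthalpy brings a barrier of 17.6 kcal/mol in enthalpy above the reactant at its lowest located minimum at ωB97M-V/def2-TZVP//B3LYP-D3(BJ)/def2-SVP in the gas phase. The harmonic free energy comes to a barrier of 16.6 kcal/mol in free energy (harmonic, 1 atm) above the reactant at its lowest located minimum at ωB97M-V/def2-TZVP//B3LYP-D3(BJ)/def2-SVP in the gas phase. The treatment of low modes gives a barrier of 16.8 kcal/mol in free energy (low modes after Grimme, 1 atm) above the reactant at its lowest located minimum at ωB97M-V/def2-TZVP//B3LYP-D3(BJ)/def2-SVP in the gas phase.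

B: And the standard state?

A: The standard state says at which pressure or concentration each species is taken when its free energy is quoted, and for dissolved species that is a fixed concentration. The harmonic value on that reference is a barrier of 16.6 kcal/mol in free energy (harmonic, 1 M) above the reactant at its lowest located minimum at ωB97M-V/def2-TZVP//B3LYP-D3(BJ)/def2-SVP in the gas phase. With the low modes treated, the figure is a barrier of 16.8 kcal/mol in free energy (low modes after Grimme, 1 M) above the reactant at its lowest located minimum at ωB97M-V/def2-TZVP//B3LYP-D3(BJ)/def2-SVP in the gas phase.

B: From where is all this counted?

A: From the reactant at its lowest located minimum. The minimum at the reactant end of the path is a starting point of its own, and it carries a barrier of 19.3 kcal/mol in electronic energy above the minimum at the reactant end of the path at ωB97M-V/def2-TZVP//B3LYP-D3(BJ)/def2-SVP in the gas phase.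

B: Where does the step lead?

A: The path has a reaction energy of -49.6 kcal/mol in electronic energy between the minima at the two ends of the path at ωB97M-V/def2-TZVP//B3LYP-D3(BJ)/def2-SVP in the gas phase. The same path has a reaction energy of -55.1 kcal/mol in electronic energy between the minima at the two ends of the path at B3LYP-D3(BJ)/def2-SVP in the gas phase. The step has a reaction energy of -46.4 kcal/mol in electronic energy between the separate, relaxed molecules of the two sides at ωB97M-V/def2-TZVP//B3LYP-D3(BJ)/def2-SVP in the gas phase. On the overall energy, the blind forecast of -42.0 kcal/mol for the reaction energy in electronic energy between the separate, relaxed molecules of the two sides at ωB97M-V/def2-TZVP//B3LYP-D3(BJ)/def2-SVP in the gas phase was 4.4 kcal/mol too high.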